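Student: When this bicyclic amine opens to the open-chain imine, what does the molecule look like on the way, and how high is the climb?

Let us begin with what the drawing of `CC[C:6]12[NH:9][C:5]1(N)[CH:1]2C` shows. Four atoms do the work: C1, C5, C6 and N9. C6 carries an ethyl group and is bonded to N9, to C5 and to C1. C5 carries an amino group and is bonded to the same two neighbours, N9 and C1, as well as to C6. C1 carries a methyl group and one hydrogen; N9 carries one hydrogen. So two three-membered rings share the bond between C5 and C6: one ring holds N9, the other holds C1.

Now look at the product, `[H]/[N:9]=[C:6](CC)/[C:5](N)=[CH:1]\C`. No ring is left. The shared bond between C5 and C6 is still there and has become the middle of an open chain. C6-C1 breaks, which opens the carbon ring. C5-N9 breaks, which opens the ring with nitrogen. What remains on either side changes its drawn order: C5-C1 rises to a double bond, and C6-N9 rises to a double bond. The ethyl, amino and methyl groups stay on the atoms that bore them. The reacting atoms, C1, C5, N9 and C6, make up a ring of four in the transition state.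

That leaves several questions which the drawing alone does not answer. How long are the two breaking bonds as the path is walked? Where on the path does the transition state lie? Does the path show one stage or several? And how high is the barrier?

Two conventions come before any number. For the energies, what follows is electronic energy at B3LYP-D3(BJ)/def2-SVP in the gas phase wherever nothing else is named, with each barrier counted from the minimum at the reactant end of the path. For the bonds, the bond orders are of Wiberg's kind, in the IAO basis.

Take a point close to the reactant end and look at the two ring bonds that are to be lost. There, 3% into the stretch of the path in which the bonds change, the electronic energy at B3LYP-D3(BJ)/def2-SVP in the gas phase stands at 6.3 kcal/mol above the minimum at the reactant end of the path; C6-C1 is 1.53 Å long (bond order 0.93), C5-N9 is 1.62 Å long (0.84).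

Next, keep your eye on the same two distances and go on to the top of the profile. As for its place, the transition state lies at 53% of the stretch of the path in which the bonds change. At that point, 53% into the stretch of the path in which the bonds change, the electronic energy at B3LYP-D3(BJ)/def2-SVP in the gas phase stands at 33.0 kcal/mol above the minimum at the reactant end of the path; C6-C1 is 1.89 Å long (bond order 0.60), C5-N9 is 2.02 Å long (0.42).

You may ask how far along each bond is when its own change is taken as the yardstick. For the carbon ring, C6-C1 reaches half of its change at 61% of the stretch of the path in which the bonds change. For the ring with nitrogen, C5-N9 reaches half of its change at 48% of that stretch.

What kind of transition state is this, then? In the calculation, judged by how far the bond changes have come, the transition state is central. On the form of the profile, the path runs in one stage.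

Now to your second question, the height. The calculation gives a 33.0 kcal/mol barrier in electronic energy above the minimum at the reactant end of the path at B3LYP-D3(BJ)/def2-SVP in the gas phase. On the same geometries, a second calculation gives a 37.8 kcal/mol barrier in electronic energy above the minimum at the reactant end of the path at ωB97M-V/def2-TZVP//B3LYP-D3(BJ)/def2-SVP in the gas phase.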